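In `COC(=O)[C:6]1=[CH:2][CH:8]=[CH:7]C1.FC(F)C[CH:1]=[O:5]>>COC(=O)[C@:6]12C[C@H:7]([CH:8]=[CH:2]1)[O:5][C@H:1]2CC(F)F`, the ester group sits on C6, one end of the diene that runs through C6, C2, C8 and C7, while C7 at the other end bears a hydrogen. A ring methylene links C6 and C7 and completes the five-membered ring. In the aldehyde, C1 carries a difluoroethyl chain and a hydrogen, and O5 is the carbonyl oxygen. The step drawn here, read from left to right, is a hetero-Diels-Alder reaction of a diene with a heterodienophile.

Reading across the arrow, C6-C1 forms and C7-O5 forms, so a new bridge closes between C6 and C7. C6-C2 drops to a single bond, C8-C7 drops to a single bond, and C1-O5 drops to a single bond. C2-C8 rises to a double bond. At the saddle point the reacting atoms form a ring of six atoms, and the structure is exo, with the ester carbonyl group s-trans to the C6-C2 double bond. This saddle point and the minima on both sides were optimised at B3LYP-D3(BJ)/def2-SVP, and every other level here is a single point on those geometries.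

How high is the barrier at each level, and how far does the number differ from one level to another? What reaction energy does each level give? Unless something else is named, barriers are counted from the separated molecules and given in electronic energy, in the gas phase, at B3LYP-D3(BJ)/def2-SVP.

For the saddle point of this step, from B3LYP-D3(BJ)/def2-SVP to B3LYP-D3(BJ)/6-31G(d)//B3LYP-D3(BJ)/def2-SVP the barrier, counted from the separated molecules, moves by 0.9 kcal/mol: the two values count as about the same; both barriers are in electronic energy in the gas phase. Turning to the next level, from B3LYP-D3(BJ)/def2-SVP to M06-2X/6-311+G(d,p)//B3LYP-D3(BJ)/def2-SVP the barrier, counted from the separated molecules, rises by 2.8 kcal/mol; both barriers are in electronic energy in the gas phase. Then from B3LYP-D3(BJ)/def2-SVP to M06-2X/6-31G(d)//B3LYP-D3(BJ)/def2-SVP the barrier, counted from the separated molecules, moves by 0.3 kcal/mol: the two values count as about the same; both barriers are in electronic energy in the gas phase. With the last pair of levels, from B3LYP-D3(BJ)/def2-SVP to ωB97X-D/6-311+G(d,p)//B3LYP-D3(BJ)/def2-SVP the barrier, counted from the separated molecules, rises by 6.0 kcal/mol; both barriers are in electronic energy in the gas phase. And finally, from B3LYP-D3(BJ)/def2-SVP to ωB97X-D/def2-SVP//B3LYP-D3(BJ)/def2-SVP the barrier, counted from the separated molecules, rises by 2.8 kcal/mol; both barriers are in electronic energy in the gas phase.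

As for the barriers themselves, keeping the structures of the saddle point and of the minima on both sides as B3LYP-D3(BJ)/def2-SVP gave them, the barrier in electronic energy above the separated molecules in the gas phase is 16.4 kcal/mol at B3LYP-D3(BJ)/def2-SVP, 15.5 kcal/mol at B3LYP-D3(BJ)/6-31G(d), 19.2 kcal/mol at M06-2X/6-311+G(d,p), 16.1 kcal/mol at M06-2X/6-31G(d), 22.4 kcal/mol at ωB97X-D/6-311+G(d,p) and 19.2 kcal/mol at ωB97X-D/def2-SVP.

For the step as a whole, the calculation places a -7.2 kcal/mol reaction energy in electronic energy between the separate, relaxed molecules of the two sides at B3LYP-D3(BJ)/def2-SVP in the gas phase and a -7.9 kcal/mol reaction energy in electronic energy between the separate, relaxed molecules of the two sides at B3LYP-D3(BJ)/6-31G(d)//B3LYP-D3(BJ)/def2-SVP in the gas phase. Next stand a -10.2 kcal/mol reaction energy in electronic energy between the separate, relaxed molecules of the two sides at M06-2X/6-311+G(d,p)//B3LYP-D3(BJ)/def2-SVP in the gas phase and a -15.0 kcal/mol reaction energy in electronic energy between the separate, relaxed molecules of the two sides at M06-2X/6-31G(d)//B3LYP-D3(BJ)/def2-SVP in the gas phase. The remaining two levels yield a -7.1 kcal/mol reaction energy in electronic energy between the separate, relaxed molecules of the two sides at ωB97X-D/6-311+G(d,p)//B3LYP-D3(BJ)/def2-SVP in the gas phase and a -12.2 kcal/mol reaction energy in electronic energy between the separate, relaxed molecules of the two sides at ωB97X-D/def2-SVP//B3LYP-D3(BJ)/def2-SVP in the gas phase.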